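The reaction as drawn, `C[C:8](=[CH2:7])[CH-:6][N+:9]#[C:1]C1CCCC1>>C[C:8]1=[CH:6][N:9]=[C:1](C2CCCC2)[CH2:7]1`, carries a cyclopentyl group on C1 and a methyl group on C8, while C7 is a methylene end and C6 holds one hydrogen. As drawn, from left to right, this step is a 1,5-electrocyclisation of a C-vinyl nitrile ylide. The reactant is an open chain with two formal charges: C6 bears the negative charge and N9 the positive charge. N9 is joined to C1 by a triple bond on one side and to C6 by a single bond on the other. From C6 the chain continues by a single bond to C8, and C8 is joined to C7 by a double bond. The product is a neutral five-membered ring with N9 as its one nitrogen atom. The new bond is C1-C7, which joins the two ends of the chain and closes the ring. No link between two atoms is lost outright. C7-C8 drops to a single bond, C1-N9 drops to a double bond, and C6-C8 rises to a double bond. C1 now has three bonding partners: N9, C7 and the cyclopentyl group. C7 is a ring methylene between C1 and C8. All energies are electronic energies in the gas phase; the two levels differ in how the energy is computed, not in the structures: the geometries are those of B3LYP-D3(BJ)/def2-SVP; reaction energies are differences between the reactant and the product, each at its lowest located minimum. At B3LYP-D3(BJ)/def2-SVP this step's reaction energy is -40.2 kcal/mol; at ωB97M-V/def2-TZVP it is -48.8 kcal/mol: a shift of -8.6 kcal/mol. For this class (99 counted steps), the median shift is -8.9 kcal/mol, with eight of ten between -9.8 kcal/mol and -7.5 kcal/mol; among those counted, this step lies inside that span. On a further step of the class, the estimate of the reaction energy at ωB97M-V/def2-TZVP is the value at B3LYP-D3(BJ)/def2-SVP less 8.9 kcal/mol, give or take 1.4 kcal/mol, as far as that span reaches from the median; that margin is on the change of level alone. Worked on this step, -40.2 kcal/mol less 8.9 kcal/mol makes -49.1 kcal/mol, where ωB97M-V/def2-TZVP gives -48.8 kcal/mol, 0.3 kcal/mol away, inside the margin.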